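`C[C@H:4]([C:2](CC#N)=[O:6])[Si:3](C)(C)C>>C/[CH:4]=[C:2](\CC#N)[O:6][Si:3](C)(C)C`

`COC[C:2](=[O:6])[C@H:4](C)[Si:3](C)(C)C>>COC/[C:2]([O:6][Si:3](C)(C)C)=[CH:4]\C`

Each of the two reactions drawn here, read from left to right, is a 1,3-shift of a silyl group from carbon to oxygen.

The two structures differ at one place: the cyanomethyl member carries a cyanomethyl group on C2, and the methoxymethyl member carries a methoxymethyl group there. Each starting molecule is a ketone in which C2 bears the carbonyl oxygen O6, the varied group and C4. C4, a stereocentre as drawn, carries a hydrogen, a methyl group and the trimethylsilyl group, bound through its silicon atom Si3.

In both reactions, Si3-O6 forms and Si3-C4 breaks. C2-O6 drops to a single bond, and C4-C2 rises to a double bond. The varied group is attached to C2 through a methylene carbon, and C2 is the atom bonded to both C4 and O6. The group therefore sits next to both of these reacting atoms, on an atom that takes part in neither Si3-O6 nor Si3-C4. On that methylene carbon, the cyanomethyl member bears a cyano group and the methoxymethyl member a methoxy group.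

The products are silyl enol ethers. In each, O6 links Si3 to C2, C4 keeps its hydrogen and methyl group, and the varied group remains on C2.

A barrier means, for both members, the height above the reactant at its lowest located minimum; the geometries come from B3LYP-D3(BJ)/def2-SVP for both kinds of energy, the harmonic frequencies from the same level; gaps of 1.0 kcal/mol or less are left uncalled; the level B3LYP-D3(BJ)/def2-SVP and the gas phase apply to every barrier here; for the free energies every molecule counts as an ideal gas at 1 atm and 298.15 K.

In electronic energy, the cyanomethyl member has a barrier of 34.9 kcal/mol and the methoxymethyl member one of 33.5 kcal/mol; the methoxymethyl member's is the lower by 1.4 kcal/mol.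

The cyanomethyl member's barrier stands at 34.1 kcal/mol and the methoxymethyl member's at 33.1 kcal/mol in free energy: the two lie 1.0 kcal/mol apart, too close to call.

Between electronic energy and free energy the two barriers move by -0.8 kcal/mol (the cyanomethyl member) and -0.4 kcal/mol (the methoxymethyl member): the gap (the methoxymethyl member's barrier less the cyanomethyl member's) goes from -1.4 kcal/mol to -1.0 kcal/mol and so moves by 0.4 kcal/mol.

Across 196 counted pairs of 185 reactions in this class, a gap moves by 0.5 kcal/mol in the median where a barrier moves by 0.4 kcal/mol (sizes alone), and by 0.9 kcal/mol or less in eight pairs of ten; the order that is called in electronic energy, in 127 pairs, stands in free energy in 105, is turned round in none and is too close to call in 22; this pair is one of those counted.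

Should a further pair of this class come up, the gap in free energy is estimated as the gap in electronic energy, plus or minus 0.9 kcal/mol in eight cases of ten; a barrier by itself moves by 0.4 kcal/mol in the median, no further than a gap (0.5 kcal/mol); none of these numbers says how accurate the harmonic treatment is.

Here the gap moves by 0.4 kcal/mol, which is within the allowance of 0.9 kcal/mol; the pair's order, called in electronic energy, comes too close to call in free energy.

How often such an estimate holds was counted on some computed cases of the class; for further cases it may hold less often.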